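To get from left to right in `CS[C:6](=[S:7])[O:1][CH2:8][CH2:9]c1ccc(C)cc1>>CS[C:6]([SH:7])=[O:1].Cc1ccc([CH:9]=[CH2:8])cc1`, H9-S7 has to be made, and H9-C9 and C8-O1 have to be broken. As drawn, from left to right, this step is a Chugaev elimination.

The reactant, `CS[C:6](=[S:7])[O:1][CH2:8][CH2:9]c1ccc(C)cc1`, has C6 as its central carbon. C6 carries three groups: a sulfur atom with a methyl group on it, S7 by a double bond, and O1 by a single bond. O1 is bonded to a two-carbon chain. C8 is the methylene carbon on O1, and C9 is the carbon next to it, which carries H9, a second hydrogen and a benzene ring. That ring has a methyl group para to C9.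

The atoms that take part can be traced along the bonds of the reactant: from S7 through C6, O1, C8 and C9 to H9. At the saddle point these reacting atoms form a ring of six atoms. H9 leaves C9 and passes to S7, where the new bond H9-S7 forms. C8-O1 breaks in the same step, and this parts the molecule in two. C9-C8 rises to a double bond. O1-C6 also rises to a double bond, and C6-S7 drops to a single bond. The methyl-bearing sulfur and the benzene ring take no part: their bonds stay as drawn on both sides.

The piece holding C6 comes away as `CSC(=O)S`, with a carbonyl group and a thiol sulfur, and the piece holding C8 and C9 comes away as `C=Cc1ccc(C)cc1`, with a vinyl group on the ring.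

Gas phase, electronic energies, barriers from the reactant at its lowest located minimum; the geometries come from B3LYP-D3(BJ)/def2-SVP. +6.2 kcal/mol: by so much this step's barrier moves from B3LYP-D3(BJ)/def2-SVP, 38.0 kcal/mol, to ωB97M-V/def2-TZVP, 44.2 kcal/mol. Among the 94 steps of its class computed alike the median move is +6.1 kcal/mol; between +5.3 kcal/mol and +7.6 kcal/mol lie eight of ten: this step lies inside that span. The barrier at B3LYP-D3(BJ)/def2-SVP with the class's median added came within 1.5 kcal/mol of the barrier at ωB97M-V/def2-TZVP in eight of ten or more of these steps: allow for as much on a next step of the class. This step's own sum, 44.1 kcal/mol, misses its barrier at ωB97M-V/def2-TZVP by 0.1 kcal/mol: within the allowance; without the median added the miss is 6.2 kcal/mol; this step is itself among the 94 steps counted.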